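`CC[C@H]1[C@H](C=O)[C@@H:8]2[C:4](=O)[O:7][C@H:6]1[CH:1]=[CH:3]2>>O=[C:4]=[O:7].CC[C@H]1[C@H](C=O)[CH:8]=[CH:3][CH:1]=[CH:6]1`

`O=C[C@H]1[C@H](c2ccccc2)[C@@H:6]2[CH:1]=[CH:3][C@H:8]1[C:4](=O)[O:7]2>>O=[C:4]=[O:7].O=C[C@H]1[C@H](c2ccccc2)[CH:6]=[CH:1][CH:3]=[CH:8]1`

The pair shown is made of two reactions of a single class: each time, from left to right as drawn, a retro-Diels-Alder loss of carbon dioxide from the bicyclic adduct of a 2-pyrone and an alkene.

The ethyl member and the phenyl member have the same reacting atoms. On the left-hand side of each stands one bicyclic molecule: a six-membered carbon ring that holds C8, C3, C1 and C6, with C1 and C3 joined by a double bond, and a two-atom bridge from C8 to C6 made of the carbonyl carbon C4 and the ring oxygen O7. On the right-hand side of each stand two molecules: carbon dioxide, built from C4, O7 and the carbonyl oxygen, and a six-membered carbon ring with two double bonds in a row, C8-C3 and C1-C6. Two bonds break: C8-C4 and C6-O7. C8-C3 rises to a double bond, C1-C6 rises to a double bond, and O7-C4 rises to a double bond. C3-C1 drops to a single bond.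

The one group changed stands on a ring carbon: ethyl in the ethyl member, phenyl in the phenyl member. On the left-hand side that ring carbon is bonded to C6, the carbon that carries O7, and the group stands next to an atom whose bonds change. On the right-hand side the group stands on the same ring carbon, still bonded to C6, which is now one end of the C1-C6 double bond.

For both members the reaction energy is taken between the separate, relaxed molecules of the two sides, right-hand side less left-hand side; reaction energies are ranked with their signs, the more negative being the lower, and not ranked at 1.0 kcal/mol or less apart; the reaction energies compared are electronic ones, from the single level B3LYP-D3(BJ)/def2-SVP; structures are not part of the comparison: reactants and products are the gas-phase ones in both media.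

For the reaction energy in the gas phase the calculation returns -3.2 kcal/mol for the ethyl member and -4.3 kcal/mol for the phenyl member: a difference of 1.1 kcal/mol, and the phenyl member lies lower.

In a conductor-like polarizable continuum model of acetonitrile the ethyl member shows a reaction energy of 0.7 kcal/mol, the phenyl member one of -0.6 kcal/mol: the phenyl member is lower in reaction energy by 1.3 kcal/mol.

The difference, the phenyl member's reaction energy less the ethyl member's, is itself a reaction energy: that of a formal exchange, the phenyl member's reaction run forwards and the ethyl member's run backwards.

Between the gas phase and the conductor-like model of acetonitrile the shifts in reaction energy are +3.9 kcal/mol for the ethyl member, +3.7 kcal/mol for the phenyl member; that takes the difference from -1.1 kcal/mol to -1.3 kcal/mol: a change of 0.2 kcal/mol.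

For this class the count runs over 107 pairs, which draw on 109 reactions: the median sizes are 3.6 kcal/mol for the shift of a reaction energy and 0.5 kcal/mol for the change of a difference; in eight pairs out of ten the change stays at 0.9 kcal/mol or less; 50 pairs can be ranked in the gas phase, and in the conductor-like model of acetonitrile the ranking is unchanged in 41, reversed in none and lost, as too close, in 9; this pair was itself counted for the class.

For a pair of the class that was not counted, take the difference as it stands in the gas phase and use that value in the conductor-like model of acetonitrile: eight pairs out of ten stay within 0.9 kcal/mol; of the 50 ranked pairs the ranking survives in 41; one reaction energy alone shifts by 3.6 kcal/mol in the median, at least double the 0.5 kcal/mol of a difference; the 0.9 kcal/mol reflects how the differences scatter, not how accurate the continuum model is.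

For this pair the rule is off by 0.2 kcal/mol, a miss within the 0.9 kcal/mol that covers eight pairs in ten; the ranking is the same both times: the phenyl member lies lower in the gas phase and in the conductor-like model of acetonitrile.

How often such an estimate holds was counted on some computed cases of the class; for further cases it may hold less often.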